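A trifluoromethyl group sits on one carbon of a double bond and an oxygen on the other, and that oxygen carries a propargyl chain, in the reactant of this step: `FC(F)(F)/[CH:7]=[CH:3]/[O:8][CH2:1][C:6]#[CH:5]>>FC(F)(F)[C@H:7]([CH:5]=[C:6]=[CH2:1])[CH:3]=[O:8]`. The step drawn here, read from left to right, is a propargyl Claisen-type [3,3]-sigmatropic rearrangement to an allene.

What does each reacting atom carry in the reactant? C7 bears the trifluoromethyl group and one hydrogen, and it is double-bonded to C3. C3 bears one hydrogen and O8. O8 is an ether oxygen, bonded to C3 on one side and to the methylene carbon C1 on the other. C1 carries two hydrogens and is bonded to C6. C6 has no hydrogen and is triple-bonded to C5, the terminal alkyne carbon with its one hydrogen. The six atoms C7, C3, O8, C1, C6 and C5 make an open chain, and its two ends, C7 and C5, are unbonded.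

Which bonds are made and which are lost? C7-C5 forms, a new carbon-carbon bond between the two ends of that chain. O8-C1 breaks, and the ether link is gone. At the saddle point the reacting atoms form a ring of six atoms.

What happens to the bonds between them? C3-O8 rises to a double bond. C7-C3 drops to a single bond. C1-C6 rises to a double bond. C6-C5, drawn triple in the reactant, drops to a double bond.

What is new in the product? C3 is now an aldehyde carbon with O8 as its carbonyl oxygen. C5, C6 and C1 form an allene that ends in the methylene carbon C1. C7 now bears the trifluoromethyl group, one hydrogen, C3 and C5, and it is a stereocentre drawn with one configuration.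

The geometries come from B3LYP-D3(BJ)/def2-SVP; the barriers, electronic energies in the gas phase, count from the reactant at its lowest located minimum. -2.7 kcal/mol: by so much this step's barrier moves from B3LYP/def2-SVP, 30.8 kcal/mol, to B3LYP-D3(BJ)/def2-SVP, 28.1 kcal/mol. The 112 steps of its class computed alike show -2.3 kcal/mol in the median for that change, eight of ten between -3.9 kcal/mol and -1.1 kcal/mol: this step lies inside that span. A next step of this class computed alike: its barrier at B3LYP/def2-SVP plus the class's median, give or take 1.6 kcal/mol, is what to expect at B3LYP-D3(BJ)/def2-SVP: it held in eight of ten or more of these steps. This step's own sum, 28.5 kcal/mol, misses its barrier at B3LYP-D3(BJ)/def2-SVP by 0.4 kcal/mol: within the allowance; taken as it is, the barrier at B3LYP/def2-SVP misses that at B3LYP-D3(BJ)/def2-SVP by 2.7 kcal/mol; this step is one of the 112 steps counted.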